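`C[C:5]1(C)[CH:9]=[CH:7][C:2](Oc2ccccc2)=[CH:3][S:8]1>>C[C:5](C)=[CH:9]/[CH:7]=[C:2](/Oc1ccccc1)[CH:3]=[S:8]`

`CC[C:2]1=[CH:3][S:8][C:5](C)(C)[CH:9]=[CH:7]1>>CC/[C:2]([CH:3]=[S:8])=[CH:7]/[CH:9]=[C:5](C)C`

As drawn, from left to right, either reaction is a six-electron ring opening of a 2H-thiopyran, in which the bond from sulfur to the saturated ring carbon breaks, to an open-chain thiocarbonyl compound with a cis middle double bond.

One group separates the two drawings: C2 bears a phenoxy group in the phenoxy member and an ethyl group in the ethyl member. The phenoxy group is attached through its oxygen, the ethyl group through its methylene carbon. The rest of the reactant is shared. Each reactant is a six-membered ring running S8, C3, C2, C7, C9, C5 and back to S8. C5 is the saturated ring carbon and carries two methyl groups. The ring double bonds are C2-C3 and C9-C7.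

In both the phenoxy member and the ethyl member, one bond breaks, S8-C5, and no new bond forms. In the same step, C2-C3 drops to a single bond and C9-C7 drops to a single bond. S8-C3, C5-C9 and C7-C2 each rise to a double bond.

C2 is neither end of the breaking bond. It stands two bonds from S8, through C3, and three bonds from C5, through C7 and C9. It is, though, an atom of C2-C3 and of C7-C2, and its group stays on it in the product.

Each product is an open chain, S8, C3, C2, C7, C9, C5. S8 is the terminal atom of the thiocarbonyl end, and C5 with its two methyl groups closes the other end as an alkene carbon.

The geometries come from B3LYP-D3(BJ)/def2-SVP for both levels; a gap is called only where it is larger than 1.0 kcal/mol; all barriers here are electronic energies in the gas phase; both members' barriers are counted from the reactant at its lowest located minimum.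

The phenoxy member's barrier stands at 29.8 kcal/mol and the ethyl member's at 31.4 kcal/mol at M06-2X/def2-TZVP: the two lie 1.6 kcal/mol apart, and the phenoxy member has the lower barrier.

At ωB97M-V/def2-TZVP the calculation gives 31.2 kcal/mol for the phenoxy member and 32.9 kcal/mol for the ethyl member: the two lie 1.7 kcal/mol apart, and the phenoxy member has the lower barrier.

Going from M06-2X/def2-TZVP to ωB97M-V/def2-TZVP, the barrier of the phenoxy member moves by +1.4 kcal/mol, that of the ethyl member by +1.5 kcal/mol; the gap between the two, counted as the ethyl member's barrier less the phenoxy member's, changes from +1.6 kcal/mol to +1.7 kcal/mol, by 0.1 kcal/mol.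

With 263 pairs of 242 reactions of this class counted, barriers move by 1.2 kcal/mol in the median, gaps by 0.2 kcal/mol, each taken without its sign; in eight of ten pairs the gap moves by 0.4 kcal/mol at most; 154 of the pairs have a gap that is called at M06-2X/def2-TZVP: at ωB97M-V/def2-TZVP the order is kept in 148 of these, turned round in none and too close to call in 6; the count takes in this pair too.

Turning to a further pair of the class, what the gap is at M06-2X/def2-TZVP serves as the estimate at ωB97M-V/def2-TZVP, and eight of ten stay within 0.4 kcal/mol of that; a barrier by itself moves by 1.2 kcal/mol in the median, at least twice as far as a gap (0.2 kcal/mol); the 0.4 kcal/mol comes from the spread of the gaps' moves and says nothing of the error of either level.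

Worked on this pair: a move of 0.1 kcal/mol, within the allowance of 0.4 kcal/mol; the order of the two holds, with the phenoxy member the lower at M06-2X/def2-TZVP as at ωB97M-V/def2-TZVP.

How often such an estimate holds was counted on some computed cases of the class; for further cases it may hold less often.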